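What the forecaster could see was a drawing with the changing bonds marked; it could see no number of the calculation. The drawing is this: `C(NCc1[c:2](c(C)ncc1CSC)[O-:1])C.c1cc(ccc1F)[CH2:3][Br:8]>>Cc1[c:2]([O:1][CH2:3]c2ccc(F)cc2)c(c(CSC)cn1)CNCC.[Br-:8]`

The change drawn is a substitution of halide by an aryloxide.

O1 carries the formal negative charge and sits on the ring carbon C2. C3 is the methylene carbon of the fluorobenzyl bromide, and it bears Br8. O1-C3 forms and C3-Br8 breaks.

How high should the barrier be? The forecaster judged O1 a nucleophile of no special heat. It reasoned that the charge on O1 was spread into the pyridine ring and that the ring nitrogen withdrew further electron density. It expected these effects to raise the barrier above that of a simple alkoxide. The forecaster thought C3 a good electrophile and bromide an excellent leaving group. It concluded on one figure for the barrier from these two sides.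

What should the transition state look like? The forecaster reasoned that an exothermic step should give a somewhat early transition state. It also expected the benzylic system to favour a fairly open structure. It expected the carbon-bromine bond to be stretched past its normal length. The forming carbon-oxygen bond should be long there, beyond its final length.

Now the calculation. Behind the structures and energies stands a neural network potential, OrbMol v2. The measure is gas-phase free energy (298 K and 1 atm, low modes treated after Grimme), from the partners' complex, if nothing else is said.

How large is the barrier? The calculation puts the step at a 12.4 kcal/mol barrier, and the blind guess of 11.0 kcal/mol for the barrier came out 1.4 kcal/mol too low. The barrier belongs to a single initial conformer.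

What do the changing bonds look like at the saddle point? The charges and the Wiberg bond orders are those of GFN2-xTB. The picture at the saddle point has a bond order of 0.28 for O1-C3 at the transition state beside a bond order of 0.49 for C3-Br8. Next to them stands a bond order of 1.30 for C2-O1.

Now the breaking bond, in two pictures. The reactant side has C3-Br8 measuring 1.98 Å in the path's first minimum, and the saddle point has C3-Br8 measuring 2.43 Å in the transition structure. The guess of 2.37 Å for C3-Br8 turned out 0.06 Å too short.

The forming bond comes next. The product side has O1-C3 measuring 1.44 Å at the product end, and the saddle point has O1-C3 at 2.09 Å at the transition state. The forecast of 2.03 Å for O1-C3 turned out 0.06 Å too short. The potential mimics ωB97M-V/def2-TZVPD.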